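`c1c(c2ccccc2n1S(c1ccc(F)cc1)(=O)=O)[CH2:1][N:3]([C:5](=[O:2])C)[CH2:7][c:6]1c(c(cc[cH:4]1)F)F`

I begin with the neighbours of the bond I care about. The carbonyl carbon C5 holds the oxygen O2 and a methyl group. The nitrogen N3 holds two methylene arms, C1 and C7. C1 runs to a carbon of the pyrrole ring of an indole, and the indole nitrogen bears a sulfonyl group with a fluorophenyl ring on it. C7 runs to C6 of a benzene ring with adjacent fluorines, and C4 is a ring carbon bonded to C6 that carries hydrogen. Here is the whole thing: `c1c(c2ccccc2n1S(c1ccc(F)cc1)(=O)=O)[CH2:1][N:3]([C:5](=[O:2])C)[CH2:7][c:6]1c(c(cc[cH:4]1)F)F`. No bond forms or breaks: this is a rotation around the bond from carbon to nitrogen of a tertiary amide. The methyl and the oxygen stay on C5, and the long arms hang from N3. Both geometries and energies rest on the neural network potential OrbMol v2. Start and end look the same on paper, and the drawing leaves me with questions. Which arm faces O2 at each end? Which way do the arms pass the oxygen at the top? How far does C5-N3 stretch as it turns? Does N3 stay in one plane with its three neighbours? Does C5-O2 respond? Do the joints of the benzyl arm stay still, or do they follow? How much energy does the top cost, and where does the step finish?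

I follow the angles around the bond first. In the first minimum C7 stands on the side of O2, and in the second minimum C1 does. The dihedral angle O2-C5-N3-C7 is about 0° in the first minimum, 67° at the saddle and about 175° in the second minimum. In the first minimum the torsion O2-C5-N3-C1 is about -170°, at the transition state -71°, in the second minimum about -5°. At the transition state C7 and C1 straddle the carbonyl plane and lean toward O2. Now I check the bond lengths. C5-N3 runs from 1.37 Å in the first minimum to 1.44 Å at the transition state and to 1.37 Å in the second minimum. In the first minimum C5-O2 is 1.22 Å, at the transition state 1.21 Å, in the second minimum 1.22 Å. The nitrogen gets its turn. The sum of the three bond angles at N3 reads about 345° at the saddle point, against 360° in the first minimum and 360° in the second minimum. Then I leave the amide and walk out along the arm. The group joined through N3-C7 turns as well: in the first minimum the torsion angle C5-N3-C7-C6 is about -100°, at the saddle point -37°, in the second minimum about -110°. One bond further along I look again. The group joined through C7-C6 turns as well: the dihedral angle N3-C7-C6-C4 goes from about 45° in the first minimum to -106° in the transition structure and to about -85° in the second minimum. All these shapes rest on a fitted model. OrbMol v2 stands in for ωB97M-V/def2-TZVPD. Now I turn to the energies. Counting starts at the starting minimum, in gas-phase electronic energy. The path demands a climb of 18.5 kcal/mol to the saddle point. A single initial conformer stands behind the barrier. The step ends 1.3 kcal/mol above its start. I also note a return barrier of 17.2 kcal/mol. Just one of the two paths over the top was computed.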